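The 2-fluorophenyl member: `C[C:7]1=[C:8](c2ccccc2F)[CH2:6]O[CH2:5]1>>C[c:7]1[c:8](-c2ccccc2F)[cH:6]o[cH:5]1.[H][H]`. The phenoxy member: `C[C:7]1=[C:8](Oc2ccccc2)[CH2:6]O[CH2:5]1>>C[c:7]1[c:8](Oc2ccccc2)[cH:6]o[cH:5]1.[H][H]`. The two reactions shown share their class: either one, taken from left to right as drawn, is a loss of dihydrogen from a five-membered ring (a 1,4-elimination across the ring).

One group separates the two reactions: C8 carries a 2-fluorophenyl group in the 2-fluorophenyl member and a phenoxy group in the phenoxy member. In the 2-fluorophenyl member, a carbon of the phenyl ring is bonded straight to C8, with fluorine on the neighbouring ring carbon. In the phenoxy member, an oxygen atom stands between C8 and an unsubstituted phenyl ring. Left-hand side, for both: one molecule, a five-membered ring of the ring oxygen, C5, C6, C7 and C8, with C5 and C6 each bonded to that oxygen and each bearing two hydrogens, a C8-C7 double bond, and a methyl group on C7. Right-hand side, for both: two molecules, dihydrogen and the five-membered ring with one hydrogen each on C5 and C6. H6-C6 and C5-H5 are gone, and H6-H5 forms, the bond of dihydrogen. In the ring, C6-C8 rises to a double bond and C7-C5 rises to a double bond, while C8-C7 drops to a single bond. On both sides the changed group stands on C8, an atom of two of those ring bonds, and C8 is bonded to C6, the carbon of H6-C6. C5, the carbon of C5-H5, is further off, with C7 between it and C8.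

A difference of 1.0 kcal/mol or less is too close to call; above that, the lower reaction energy is the more negative or less positive one; the four numbers rest on the structures optimised at B3LYP-D3(BJ)/def2-SVP; the reaction energies compared are electronic ones, for the gas phase; for both members the reaction energy is taken between the separate, relaxed molecules of the two sides, right-hand side less left-hand side. Taken at M06-2X/def2-TZVP, the reaction energy is 15.1 kcal/mol in the 2-fluorophenyl member's case and 16.3 kcal/mol in the phenoxy member's, so that the 2-fluorophenyl member lies 1.2 kcal/mol lower. The 2-fluorophenyl member has a reaction energy of 15.7 kcal/mol at ωB97M-V/def2-TZVP, the phenoxy member one of 17.0 kcal/mol, so that the 2-fluorophenyl member lies 1.3 kcal/mol lower. The phenoxy member's reaction energy less the 2-fluorophenyl member's equals the energy of an exchange on paper, in which the phenoxy member's reaction runs forwards and the 2-fluorophenyl member's backwards. As the level changes, the 2-fluorophenyl member's reaction energy shifts by +0.6 kcal/mol, the phenoxy member's by +0.7 kcal/mol; that takes the difference from +1.2 kcal/mol to +1.3 kcal/mol: a change of 0.1 kcal/mol. For 213 pairs from 178 reactions of the class, this change of level shifts a reaction energy by 1.3 kcal/mol and the difference within a pair by 0.1 kcal/mol, median sizes; in eight pairs out of ten the difference changes by at most 0.2 kcal/mol; 90 pairs can be ranked at M06-2X/def2-TZVP, and at ωB97M-V/def2-TZVP the ranking is unchanged in 87, reversed in none and lost, as too close, in 3; that count includes this pair. If a further pair from the class is to be judged, no correction is applied: the difference at M06-2X/def2-TZVP is taken over at ωB97M-V/def2-TZVP, and eight times out of ten that misses by 0.2 kcal/mol or less; the lower member stays the lower in 87 of 90 pairs that can be ranked; single reaction energies are shifted at least twice as much, 1.3 kcal/mol against 0.1 kcal/mol in the median; whether either level is right in itself, these counts do not say. Held against that rule, this pair's difference changes by 0.1 kcal/mol, within the rule's 0.2 kcal/mol; at M06-2X/def2-TZVP as at ωB97M-V/def2-TZVP, the lower reaction energy belongs to the 2-fluorophenyl member.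

How often such an estimate holds was counted on some computed cases of the class; for further cases it may hold less often.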